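`C/[N:5]=[C:9](/[CH:8]=[O:7])[NH2:6]`

Look at the central carbon, C9, and count what sits on it. It carries an amino group through N6, a double bond to N5, which bears a methyl group, and an aldehyde group through C8. That aldehyde carbon holds O7 and the hydrogen H8. So the hydrogen sits on C8, and the amino nitrogen sits on the next carbon along. Here is the reaction as drawn: `C/[N:5]=[C:9](/[CH:8]=[O:7])[NH2:6]>>[O+:7]#[C-:8].C[N+:5]#[C-:9].[NH3:6]`.

What has to change? One molecule becomes three. N6-H8 forms, while C9-N6, C8-H8 and C9-C8 break, all in the same step. As drawn, N5-C9 and C8-O7 are double bonds on the left and triple bonds on the right. At the saddle point, four of the six named atoms form a ring, and a bond that changes lies outside it.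

The saddle point and the minima on both sides were optimised at B3LYP-D3(BJ)/def2-SVP, in gas phase. The other two levels, M06-2X/def2-TZVP and ωB97M-V/def2-TZVP, are single points on those geometries. How high is the barrier at each level, and how far does the number differ from one level to the next? Barriers are counted from the minimum at the reactant end of the path; unless something else is named they are given in electronic energy, in the gas phase, at B3LYP-D3(BJ)/def2-SVP.

Where do you start? The calculation gives a barrier of 74.4 kcal/mol in electronic energy above the minimum at the reactant end of the path at B3LYP-D3(BJ)/def2-SVP in the gas phase. Next in line stands a barrier of 75.7 kcal/mol in electronic energy above the minimum at the reactant end of the path at M06-2X/def2-TZVP//B3LYP-D3(BJ)/def2-SVP in the gas phase. The remaining single point yields a barrier of 74.9 kcal/mol in electronic energy above the minimum at the reactant end of the path at ωB97M-V/def2-TZVP//B3LYP-D3(BJ)/def2-SVP in the gas phase.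

And the three separated molecules at the far end of the path? You begin again with a reaction energy in electronic energy between the minima at the two ends of the path at B3LYP-D3(BJ)/def2-SVP in the gas phase that comes to 24.5 kcal/mol. Then comes a reaction energy in electronic energy between the minima at the two ends of the path at M06-2X/def2-TZVP//B3LYP-D3(BJ)/def2-SVP in the gas phase that comes to 14.4 kcal/mol. The remaining single point brings a reaction energy in electronic energy between the minima at the two ends of the path at ωB97M-V/def2-TZVP//B3LYP-D3(BJ)/def2-SVP in the gas phase that comes to 13.1 kcal/mol.

Now return to the barrier and set each single point against the geometry's own level, in the same order. What do you get for the first one? In electronic energy in the gas phase, the change from B3LYP-D3(BJ)/def2-SVP to M06-2X/def2-TZVP//B3LYP-D3(BJ)/def2-SVP raises the barrier, counted from the minimum at the reactant end of the path, by 1.2 kcal/mol. And for the second? In electronic energy in the gas phase, the change from B3LYP-D3(BJ)/def2-SVP to ωB97M-V/def2-TZVP//B3LYP-D3(BJ)/def2-SVP moves the barrier, counted from the minimum at the reactant end of the path, by 0.5 kcal/mol, which counts as about the same.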